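`O=[C:6]([CH:5]=[N+:4]=[N-:2])[CH2:8]Cc1ccoc1`

Here C8-C5 forms, and C8-C6 and C5-N4 break, in the same step: `O=[C:6]([CH:5]=[N+:4]=[N-:2])[CH2:8]Cc1ccoc1>>[N:2]#[N:4].O=[C:6]=[CH:5][CH2:8]Cc1ccoc1`. The reactant, `O=[C:6]([CH:5]=[N+:4]=[N-:2])[CH2:8]Cc1ccoc1`, is an open-chain ketone with a diazo group on one side of its carbonyl carbon. That carbonyl carbon is C6. On one side it is bonded to C5, a carbon that bears one hydrogen and carries the nitrogen pair N4 and N2; as drawn, N4 has the positive formal charge and N2 the negative one. On the other side C6 is bonded to C8, a methylene carbon with two hydrogens. C8 is bonded in turn to a second methylene group, which has no label, and that group is attached to a furan ring. The furan has five ring atoms, four carbons and one oxygen. The chain is attached at a ring carbon that has no bond to the ring oxygen, and the three remaining ring carbons each carry a hydrogen. None of the ring atoms is labelled, and the ring is drawn unchanged on both sides of the reaction.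

Two molecules stand on the product side. The nitrogen pair leaves as dinitrogen, `[N:2]#[N:4]`, with N4 and N2 drawn joined by a triple bond. The organic product, `O=[C:6]=[CH:5][CH2:8]Cc1ccoc1`, is a ketene. C6-C5 rises to a double bond, and C6 keeps its oxygen, so C6 is bonded to two atoms, doubly to each. C5 keeps its hydrogen and now bears the chain: C8 with its two hydrogens, then the unlabelled methylene group, then the furan. In the reactant two methylene groups lie between the carbonyl carbon and the ring, and in the product the same two lie between C5 and the ring.

A card of this reaction's class is counted over 56 reactions that we have computed ourselves, each with a path that joins its two ends; each is, as drawn, a Wolff rearrangement; all of them start from a diazoketone whose carbonyl carbon is bound to a CH2 group; the same holds of this reaction, which is not one of them. At ωB97M-V/def2-TZVP//B3LYP-D3(BJ)/def2-SVP in the gas phase, all energies are electronic; a barrier counts from the minimum at the reactant end of the path. Eight of ten barriers of the card lie between 33.0 kcal/mol and 36.1 kcal/mol; the median, 34.0 kcal/mol, is the estimate for this reaction. How far such an estimate carries, the members show: left out in turn and given the median of the others, they are missed by 1.0 kcal/mol on the mean; for 88% of them the estimate lies within two kcal/mol. For this reaction the calculation gives a barrier of 33.0 kcal/mol. Against the card's middle eight tenths this barrier lies at the span's lower edge. The estimate missed by 1.0 kcal/mol, too high; that is about as large as the card's mean error of 1.0 kcal/mol. At the saddle point, C8-C5 measures 2.20 Å to 2.24 Å in eight of ten of the card's reactions; the estimate, their median, is 2.22 Å, the calculated length 2.23 Å, 0.01 Å apart; C8-C6 measures 1.59 Å to 1.64 Å in eight of ten of the card's reactions; the estimate, their median, is 1.60 Å, the calculated length 1.59 Å, 0.01 Å apart; C5-N4 measures 2.11 Å to 2.23 Å in eight of ten of the card's reactions; the estimate, their median, is 2.19 Å, the calculated length 2.20 Å, 0.01 Å apart. By how far its bonds have changed, this is an early transition state.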